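Propanoyl member: `CCC(=O)[C:3]1=[CH:5][CH:9]=[CH:8][C@H:2]1[SiH3:4]>>CCC(=O)[C:3]1([SiH3:4])[CH:5]=[CH:9][CH:8]=[CH:2]1`. Fluoro member: `F[C:3]1=[CH:5][CH:9]=[CH:8][C@H:2]1[SiH3:4]>>F[C:3]1([SiH3:4])[CH:5]=[CH:9][CH:8]=[CH:2]1`. Read from left to right, both reactions drawn here are of one class: each is a [1,5]-sigmatropic shift of a silyl group around a cyclopentadiene ring.

One change separates the two: the propanoyl member has a propanoyl group on C3 where the fluoro member has a fluorine atom. Each reactant is a five-membered carbon ring, running C2, C3, C5, C9, C8, with double bonds C3-C5 and C9-C8. C2 is the one saturated ring carbon; it carries a hydrogen and the silyl group, whose silicon is Si4. In the propanoyl member, the group is tied to C3 through its carbonyl carbon. In both members, the Si4-C3 bond forms and the Si4-C2 bond breaks, so silicon passes from C2 to its ring neighbour C3. In the same step, C3-C5 drops to a single bond, C9-C8 drops to a single bond, C2-C8 rises to a double bond and C5-C9 rises to a double bond. The changed group sits directly on a reacting atom: C3 is the carbon that gains the bond to silicon, and it is bonded to C2, the carbon that loses it. Each product is again a cyclopentadiene ring, with double bonds C5-C9 and C2-C8. Its saturated carbon is C3, which carries the silyl group along with the propanoyl group or the fluorine atom.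

The level and the medium stay the same throughout: B3LYP-D3(BJ)/def2-SVP, in the gas phase; a gap is called only where it is larger than 1.0 kcal/mol; the zero of both barriers is the reactant at its lowest located minimum; both kinds of energy are computed on one set of geometries, optimised at B3LYP-D3(BJ)/def2-SVP, with the harmonic frequencies from there; a free energy here means 298.15 K and an ideal gas at 1 atm for every molecule. In electronic energy, the propanoyl member has a barrier of 16.8 kcal/mol and the fluoro member one of 19.8 kcal/mol; the propanoyl member's is the lower by 3.0 kcal/mol. The barriers in free energy are 17.5 kcal/mol for the propanoyl member and 20.1 kcal/mol for the fluoro member: the two lie 2.6 kcal/mol apart, and the propanoyl member has the lower barrier. The barriers move by +0.7 kcal/mol for the propanoyl member and by +0.3 kcal/mol for the fluoro member between electronic energy and free energy; the gap, the fluoro member's barrier less the propanoyl member's, goes from +3.0 kcal/mol to +2.6 kcal/mol: a move of 0.4 kcal/mol. For the 132 pairs counted in this class, which 107 reactions make up, a gap moves by 0.3 kcal/mol in the median where a barrier moves by 0.5 kcal/mol (sizes alone), and by 0.6 kcal/mol or less in eight pairs of ten; among the 98 pairs with a called gap in electronic energy the order is the same in free energy for 93, the other way round for none and too close to call for 5; this pair is among those counted. Should a further pair of this class come up, the gap in free energy is estimated as the gap in electronic energy, plus or minus 0.6 kcal/mol in eight cases of ten; the barriers themselves move somewhat further: 0.5 kcal/mol in the median against 0.3 kcal/mol, less than twice as far; none of these numbers says how accurate the harmonic treatment is. Worked on this pair: a move of 0.4 kcal/mol, within the allowance of 0.6 kcal/mol; and the order stands: the lower barrier is the propanoyl member's in electronic energy and in free energy.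

How often such an estimate holds was counted on some computed cases of the class; for further cases it may hold less often.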